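What has to be made and broken in `C[c:2]1[n:8][n:9][cH:1][n:7][n:5]1.COC(=O)O[CH:10]=[CH2:6]>>COC(=O)O[C@@H:10]1[C@@:2]2(C)[N:8]=[N:9][C@H:1]([N:7]=[N:5]2)[CH2:6]1`? Two bonds form, C2-C10 and C1-C6, and no bond breaks outright. In the six-membered ring of the azine, C2 carries the methyl group and C1 a hydrogen. On the alkene, C10 carries the carbonate oxygen and C6 is the methylene end. C10-C6 drops to a single bond. C2-N5, C2-N8, N7-C1 and N9-C1 drop to single bonds as well, and N5-N7 and N8-N9 rise to double bonds. In the product, C2 and C1 are linked by three bridges of two atoms each: N8 and N9, N5 and N7, C10 and C6.

The step drawn here, read from left to right, is a Diels-Alder reaction of an azine with an alkene.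

A sceptic wants to know what any barrier for this step is worth. How high is the saddle point? Does that height belong to the step, or to the level that produced it? And how far apart do several levels put it?

The saddle point and the minima on both sides were optimised at B3LYP-D3(BJ)/def2-SVP, in gas phase; every other level here is a single point on those geometries. What follows is electronic energy at B3LYP-D3(BJ)/def2-SVP in the gas phase wherever nothing else is named, with each barrier counted from the separated molecules. For the saddle point the calculation finds a 12.8 kcal/mol barrier in electronic energy above the separated molecules at B3LYP-D3(BJ)/def2-SVP in the gas phase. Between the two sides lies a reaction energy in electronic energy between the separate, relaxed molecules of the two sides at B3LYP-D3(BJ)/def2-SVP in the gas phase that comes to -21.2 kcal/mol. These two numbers are the reference for every check that comes next.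

Now the opening check. Here the step has a 13.4 kcal/mol barrier in electronic energy above the separated molecules at M06-2X/6-31G(d)//B3LYP-D3(BJ)/def2-SVP in the gas phase. For the two sides there is a reaction energy in electronic energy between the separate, relaxed molecules of the two sides at M06-2X/6-31G(d)//B3LYP-D3(BJ)/def2-SVP in the gas phase that comes to -27.5 kcal/mol. How large is the shift in the barrier? In electronic energy in the gas phase, the change from B3LYP-D3(BJ)/def2-SVP to M06-2X/6-31G(d)//B3LYP-D3(BJ)/def2-SVP moves the barrier, counted from the separated molecules, by 0.6 kcal/mol, which counts as about the same.

One check leaves the sceptic asking for another. The computed step now has a 13.7 kcal/mol barrier in electronic energy above the separated molecules at PBE0-D3(BJ)/def2-TZVP//B3LYP-D3(BJ)/def2-SVP in the gas phase. The two sides stand apart by a reaction energy in electronic energy between the separate, relaxed molecules of the two sides at PBE0-D3(BJ)/def2-TZVP//B3LYP-D3(BJ)/def2-SVP in the gas phase that comes to -26.3 kcal/mol. And the shift this time? In electronic energy in the gas phase, the change from B3LYP-D3(BJ)/def2-SVP to PBE0-D3(BJ)/def2-TZVP//B3LYP-D3(BJ)/def2-SVP moves the barrier, counted from the separated molecules, by 0.9 kcal/mol, which counts as about the same.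

One level remains to be asked. Its answer for the step is an 18.5 kcal/mol barrier in electronic energy above the separated molecules at ωB97M-V/def2-TZVP//B3LYP-D3(BJ)/def2-SVP in the gas phase. The two sides come with a reaction energy in electronic energy between the separate, relaxed molecules of the two sides at ωB97M-V/def2-TZVP//B3LYP-D3(BJ)/def2-SVP in the gas phase that comes to -24.6 kcal/mol. What is the shift against the level of the geometry? In electronic energy in the gas phase, the change from B3LYP-D3(BJ)/def2-SVP to ωB97M-V/def2-TZVP//B3LYP-D3(BJ)/def2-SVP raises the barrier, counted from the separated molecules, by 5.7 kcal/mol.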